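Notes to self on this cycloaddition, forecast against calculation. On seeing the structures, the forecaster thought of a ring closure in which a diene wraps onto the double bond of a nitroalkene. Before retelling the rest, I pin down the atoms, read straight off the drawings. The reaction is `N#C[C:6]([CH:8]=[CH2:4])=[CH2:5].C/[CH:1]=[CH:7]/[N+](=O)[O-]>>C[C@H:1]1[CH2:5][C:6](C#N)=[CH:8][CH2:4][C@@H:7]1[N+](=O)[O-]`. To fix the names, partner A is `[CH2:4]=[CH:8][C:6](=[CH2:5])C#N`, which bears C4, C5, C6 and C8, and partner B is `C/[CH:1]=[CH:7]/[N+](=O)[O-]`, which bears C1 and C7. In partner A the cyano group sits on C6, and C4 and C5 are the two methylene ends. In partner B the methyl group sits on C1 and the nitro group on C7. C4-C7 forms and C5-C1 forms. C8-C6 rises to a double bond. C4-C8 drops to a single bond, C6-C5 drops to a single bond, and C7-C1 drops to a single bond. The product as drawn is a six-membered carbocycle, `C[C@H]1CC(C#N)=CC[C@@H]1[N+](=O)[O-]`. The atoms to watch are four carbons from one side and two from the other.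

Now the forecast, in brief. The forecaster reasoned that both molecules are electron-poor, the cyano group draining the diene and the nitro group making the alkene an acceptor. It reasoned that the donor-acceptor pairing would therefore be weak, and that the barrier should sit above that of a plain diene with the same alkene. The forecaster thought the methyl group on C1 would add some cost at one of the new bonds. On geometry, the forecaster argued that the nitro group should polarise the alkene so that C1 would be the more electrophilic end. It expected C5-C1 to be the shorter of the two new bonds and C4-C7 to be the longer one. The forecaster judged that C5 would be somewhat electron-deprived itself, and that this should damp the bias without reversing it. As to where the transition state sits, the forecaster reasoned that an exothermic reaction between mismatched molecules should give a central one.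

On to the calculation, geometry before energy. The saddle point found is the exo one, with the reacting atoms in a ring of six, and the path runs in one stage. The bond to the nitro-bearing carbon comes up as C4-C7 measuring 2.43 Å at the transition state. For that distance, the forecast of 2.50 Å for C4-C7 came out 0.07 Å too long, which counts as a hit. Turning to the bond at the methyl-bearing carbon, the optimised structure has C5-C1 measuring 2.12 Å. The forecast of 2.20 Å for C5-C1 came out 0.08 Å too long, which counts as a hit. For reference, both end up as ordinary single bonds, with C4-C7 measuring 1.53 Å at the product end of the path and C5-C1 measuring 1.53 Å.

Next question: how far have the bonds come at that point? A convention to note here: charges are IAO charges and bond orders are Wiberg bond orders in the IAO basis, at B3LYP-D3(BJ)/def2-SVP. Among the new bonds, the bond order of C4-C7 at the transition state, 0.26, is smaller than that of C5-C1, 0.41. Inside the two molecules I find C8-C6 with a bond order of 1.28 at the transition state, C4-C8 with a bond order of 1.60 and C6-C5 with a bond order of 1.41. The alkene of partner B shows C7-C1 with a bond order of 1.44. Counted as progress, C4-C7 has made 26% of its change in bond order, while C5-C1 has made 42% of its change in bond order. Over the pair, the two forming bonds have made 34% of their change in bond order on average. On the position along the path, the blind forecast that the transition state would be central does not hold: the transition state is early.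

How much charge moves between the two molecules? In the computed structure partner A has given up 0.06 e of charge at the transition state, and partner B has taken up 0.06 e of charge at the transition state. The frontier orbitals are worth writing down beside that: the gap from the HOMO of partner B to the LUMO of partner A at B3LYP-D3(BJ)/def2-SVP, 5.9 eV, is larger than the gap from the HOMO of partner A to the LUMO of partner B at B3LYP-D3(BJ)/def2-SVP, 4.9 eV.

Last, the energies. Convention for these notes: what follows is electronic energy at ωB97M-V/def2-TZVP on geometries from B3LYP-D3(BJ)/def2-SVP in the gas phase wherever nothing else is named, with each barrier counted from the separated molecules. The ring closure comes with a reaction energy in electronic energy between the separate, relaxed molecules of the two sides at ωB97M-V/def2-TZVP//B3LYP-D3(BJ)/def2-SVP in the gas phase that comes to -49.8 kcal/mol. What does it cost to reach the saddle point, split by molecule? At the level of the geometries, the 17.5 kcal/mol of electronic energy to distort partner A, the 11.9 kcal/mol of electronic energy to distort partner B and the electronic interaction energy of -19.6 kcal/mol between them add up to the barrier of 9.8 kcal/mol in electronic energy above the separated molecules at B3LYP-D3(BJ)/def2-SVP in the gas phase. The climb to the saddle point then comes out as a 17.1 kcal/mol barrier in electronic energy above the separated molecules at ωB97M-V/def2-TZVP//B3LYP-D3(BJ)/def2-SVP in the gas phase. Set against it, the blind forecast of 24.5 kcal/mol for the barrier in electronic energy above the separated molecules at ωB97M-V/def2-TZVP//B3LYP-D3(BJ)/def2-SVP in the gas phase came out 7.4 kcal/mol too high.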